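`COC(OC)[C:8]#[N+:5][N-:4]/[CH:1]=[CH:2]/C`

Start with what hangs on the atoms that react. C8 carries a dimethoxymethyl group: one carbon bearing two methoxy groups and a hydrogen. At the other end of the chain, C2 carries a methyl group and a hydrogen, and its neighbour C1 carries a hydrogen alone. N5 has a formal plus charge and N4 a formal minus charge on the left side, and the right side has neither. As drawn, the reaction is `COC(OC)[C:8]#[N+:5][N-:4]/[CH:1]=[CH:2]/C>>COC(OC)[C:8]1=[N:5][N:4]=[CH:1][C@H:2]1C`.

The step drawn here, read from left to right, is a 1,5-electrocyclisation of an N-vinyl nitrile imine.

The one new bond is C8-C2. The ring of the product has five members, three carbons and two nitrogens. Reading the drawing, N4-C1 rises to a double bond and C1-C2 drops to a single bond, while C8-N5 is triple on the left and double on the right. How high is the saddle point on the way to that ring? And what number does each level of theory give for the same structures?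

The saddle point and the minima on both sides were optimised at B3LYP-D3(BJ)/def2-SVP, and every other level below is a single point on those geometries. Unless something else is named, barriers are counted from the reactant at its lowest located minimum and given in electronic energy, in the gas phase, at B3LYP-D3(BJ)/def2-SVP. For the ring closure, the calculation finds a barrier that comes to 16.7 kcal/mol above the reactant at its lowest located minimum, in electronic energy at B3LYP-D3(BJ)/def2-SVP in the gas phase. The whole step comes with a reaction energy that comes to -39.5 kcal/mol between the reactant and the product, each at its lowest located minimum, in electronic energy at B3LYP-D3(BJ)/def2-SVP in the gas phase.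

What does the dispersion term do to that barrier? At B3LYP-D3(BJ)/def2-SVP, in electronic energy, the D3(BJ) dispersion term lowers the barrier, counted from the reactant at its lowest located minimum, by 1.5 kcal/mol.

The next name on my list is the same one stripped of that term, on the same basis set. On those same geometries the ring closure has a barrier that comes to 18.2 kcal/mol above the reactant at its lowest located minimum, in electronic energy at B3LYP/def2-SVP//B3LYP-D3(BJ)/def2-SVP in the gas phase. The step as a whole has a reaction energy that comes to -37.4 kcal/mol between the reactant and the product, each at its lowest located minimum, in electronic energy at B3LYP/def2-SVP//B3LYP-D3(BJ)/def2-SVP in the gas phase.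

Now change the basis set and leave the dispersion term off. On those same geometries the ring closure carries a barrier that comes to 16.1 kcal/mol above the reactant at its lowest located minimum, in electronic energy at B3LYP/6-31G(d)//B3LYP-D3(BJ)/def2-SVP in the gas phase. From B3LYP-D3(BJ)/def2-SVP to B3LYP/6-31G(d)//B3LYP-D3(BJ)/def2-SVP the barrier, counted from the reactant at its lowest located minimum, moves by 0.6 kcal/mol: the two values count as about the same; both barriers are in electronic energy in the gas phase. The step as a whole carries a reaction energy that comes to -41.3 kcal/mol between the reactant and the product, each at its lowest located minimum, in electronic energy at B3LYP/6-31G(d)//B3LYP-D3(BJ)/def2-SVP in the gas phase.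

Keep that basis set and change the name of the method. The ring closure now has a barrier that comes to 16.4 kcal/mol above the reactant at its lowest located minimum, in electronic energy at M06-2X/6-31G(d)//B3LYP-D3(BJ)/def2-SVP in the gas phase. From B3LYP-D3(BJ)/def2-SVP to M06-2X/6-31G(d)//B3LYP-D3(BJ)/def2-SVP the barrier, counted from the reactant at its lowest located minimum, moves by 0.3 kcal/mol: the two values count as about the same; both barriers are in electronic energy in the gas phase. The step as a whole has a reaction energy that comes to -49.4 kcal/mol between the reactant and the product, each at its lowest located minimum, in electronic energy at M06-2X/6-31G(d)//B3LYP-D3(BJ)/def2-SVP in the gas phase.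

One name remains, back on the basis set of the geometry and with a dispersion term again. The saddle point there stands at a barrier that comes to 16.4 kcal/mol above the reactant at its lowest located minimum, in electronic energy at PBE0-D3(BJ)/def2-SVP//B3LYP-D3(BJ)/def2-SVP in the gas phase. The step as a whole comes with a reaction energy that comes to -44.3 kcal/mol between the reactant and the product, each at its lowest located minimum, in electronic energy at PBE0-D3(BJ)/def2-SVP//B3LYP-D3(BJ)/def2-SVP in the gas phase. From B3LYP-D3(BJ)/def2-SVP to PBE0-D3(BJ)/def2-SVP//B3LYP-D3(BJ)/def2-SVP the barrier, counted from the reactant at its lowest located minimum, moves by 0.3 kcal/mol: the two values count as about the same; both barriers are in electronic energy in the gas phase.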